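Question: which bonds have to be made and changed, between which labelled atoms, in the step `N#CC[C:4](=[O:6])[CH:8]=[C:3]=[O:2].C[C:1](C(F)(F)F)=[O:9]>>C[C@:1]1(C(F)(F)F)[O:6][C:4](CC#N)=[CH:8][C:3](=[O:2])[O:9]1`?

The step drawn here, read from left to right, is a [4+2] cycloaddition of an alpha-oxoketene with a carbonyl compound to a 1,3-dioxin-4-one.

Two bonds have to be made, O6-C1 and C3-O9, and no bond breaks outright. Three bonds drop to a single bond: O6-C4, C8-C3 and C1-O9. C4-C8 rises to a double bond.

The first partner, `N#CC[C:4](=[O:6])[CH:8]=[C:3]=[O:2]`, is an open chain. At one end a cyano group stands on a methylene carbon, and that methylene carbon is bonded to C4. C4 is a ketone carbon, doubly bonded to O6 and singly bonded to C8. C8 bears one hydrogen and is doubly bonded to C3, and C3 is doubly bonded to O2, which completes the ketene unit. The four reacting atoms of this partner run O6, C4, C8, C3 along the chain, with O2 attached at the C3 end.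

The second partner, `C[C:1](=[O:9])C(F)(F)F`, is a ketone. Its carbonyl carbon C1 is doubly bonded to O9 and bears a methyl group and a trifluoromethyl group. It brings the two reacting atoms C1 and O9.

O6 binds to C1 and O9 binds to C3, so a ring closes. The product `C[C@@:1]1(C(F)(F)F)[O:9][C:3](=[O:2])[CH:8]=[C:4](CC#N)[O:6]1` holds a six-membered ring of C1, O6, C4, C8, C3 and O9. C1 now bears both ring oxygens beside its methyl and trifluoromethyl groups, and it is a stereocentre, drawn with one configuration. C4 bears the cyanomethyl group and O6, and C8 keeps its hydrogen. C3 is now the carbon of an ester group, with O2 doubly bonded to it and O9 in the ring.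

The geometries come from B3LYP-D3(BJ)/def2-SVP; the barriers, electronic energies in the gas phase, count from the complex of the two partners. Counted from the separated molecules this step's barrier at B3LYP-D3(BJ)/def2-SVP is negative, -3.9 kcal/mol: the two first bind to a complex 9.2 kcal/mol below them, and the saddle point still lies below where they started; so the barriers here count from that complex. The depth of the complex is no sharp number here: in a double-zeta basis close partners borrow each other's basis functions, and that lowers both the complex and the transition state by a few kcal/mol against the separated molecules. At B3LYP-D3(BJ)/def2-SVP this step's barrier is 5.3 kcal/mol, at ωB97M-V/def2-TZVP 8.8 kcal/mol: a move by +3.5 kcal/mol. In its class, 248 steps computed alike, the same change comes to +3.2 kcal/mol in the median and to between +2.1 kcal/mol and +3.8 kcal/mol in eight of ten: this step lies inside that span. Add the class's median to a barrier at B3LYP-D3(BJ)/def2-SVP: in eight of ten or more of these steps the sum lay within 1.1 kcal/mol of the barrier at ωB97M-V/def2-TZVP; on a next step of the class allow for as much. For this step too the sum came within the allowance: 8.5 kcal/mol, 0.3 kcal/mol from its barrier at ωB97M-V/def2-TZVP; without the median added the miss is 3.5 kcal/mol; this step is itself among the 248 steps counted.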